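How high is the barrier of the step `COC(OC)[C:7](=[O:2])/[CH:1]=[C:4](/C)[O:8][C:3](C)=O>>COC(OC)/[C:7]([O:2][C:3](C)=O)=[CH:1]/[C:4](C)=[O:8]` at each level of theory, and how far do the levels differ from one another?

Start with the groups around the reacting atoms. C7 is a ketone carbon: it carries O2 as its carbonyl oxygen, and it is bonded to a carbon bearing two methoxy groups. C1 carries one hydrogen and links C7 to C4. C4 bears a methyl group and O8, and O8 carries the acetyl group through C3. In the product the acetyl group stands on O2, and O8 is a carbonyl oxygen on C4. O2-C3 is the new bond, and O8-C3 breaks. C7-C1 rises to a double bond, and C4-O8 rises to a double bond. O2-C7 drops to a single bond, and C1-C4 drops to a single bond. The step drawn here, read from left to right, is a 1,5-shift of an acyl group between the two oxygens of an enol ester of a 1,3-dicarbonyl compound.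

The saddle point and the minima on both sides were optimised at B3LYP-D3(BJ)/def2-SVP in the gas phase. Every other level is a single point on those structures. What barrier does the geometry's own level give, what do the single points give, and how large is each shift?

For the energies, barriers are counted from the reactant at its lowest located minimum; unless something else is named they are given in electronic energy, in the gas phase, at B3LYP-D3(BJ)/def2-SVP. The calculation gives a barrier of 12.3 kcal/mol in electronic energy above the reactant at its lowest located minimum at B3LYP-D3(BJ)/def2-SVP in the gas phase. The first single-point level yields a barrier of 12.0 kcal/mol in electronic energy above the reactant at its lowest located minimum at B3LYP/def2-SVP//B3LYP-D3(BJ)/def2-SVP in the gas phase. The second single-point level, with another functional and another basis set, yields a barrier of 15.9 kcal/mol in electronic energy above the reactant at its lowest located minimum at M06-2X/def2-TZVP//B3LYP-D3(BJ)/def2-SVP in the gas phase.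

Now the two ends of the step. The optimised structures yield a -1.3 kcal/mol reaction energy in electronic energy between the separate, relaxed molecules of the two sides at B3LYP-D3(BJ)/def2-SVP in the gas phase. The first single-point level brings a -1.4 kcal/mol reaction energy in electronic energy between the separate, relaxed molecules of the two sides at B3LYP/def2-SVP//B3LYP-D3(BJ)/def2-SVP in the gas phase. The second brings a -1.2 kcal/mol reaction energy in electronic energy between the separate, relaxed molecules of the two sides at M06-2X/def2-TZVP//B3LYP-D3(BJ)/def2-SVP in the gas phase.

How large is each shift of the barrier, measured from the geometry's own level? Taking the levels in the same order, in electronic energy in the gas phase, the change from B3LYP-D3(BJ)/def2-SVP to B3LYP/def2-SVP//B3LYP-D3(BJ)/def2-SVP moves the barrier, counted from the reactant at its lowest located minimum, by 0.3 kcal/mol, which counts as about the same. For the second single-point level, in electronic energy in the gas phase, the change from B3LYP-D3(BJ)/def2-SVP to M06-2X/def2-TZVP//B3LYP-D3(BJ)/def2-SVP raises the barrier, counted from the reactant at its lowest located minimum, by 3.6 kcal/mol.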